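I start with what is drawn. The 2-fluorophenyl member is `COC(=O)[C:8]1=[C:10](c2ccccc2F)[N:6](C)[C:9](=[O:5])[C:1]1=[O:7]`. The phenoxy member is `COC(=O)[C:8]1=[C:10](Oc2ccccc2)[N:6](C)[C:9](=[O:5])[C:1]1=[O:7]`. Each molecule is a five-membered ring with one nitrogen in it. N6 carries a methyl group. C9 carries O5 and C1 carries O7, two carbonyls side by side. C8 carries the ester group. C10 carries the group that varies. That is the one change. It sits on C10, an atom whose bonds change.

I write the step out for one member: `COC(=O)[C:8]1=[C:10](c2ccccc2F)[N:6](C)[C:9](=[O:5])[C:1]1=[O:7]>>COC(=O)[C:8](/[C:10](c1ccccc1F)=[N:6]/C)=[C:1]=[O:7].[C-:9]#[O+:5]`. The phenoxy member has the same bond changes. N6-C9 breaks. C9-C1 breaks. C9 leaves with O5 as carbon monoxide, and C9-O5 rises to a triple bond. N6-C10 rises to a double bond. C8-C10 drops to a single bond. C1-C8 rises to a double bond. I end with a ketene at C1 and an imine at C10.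

I want the forecaster's reasoning in front of me now. The forecaster reasoned that N6 would be the main donor in the reactant. It reasoned that a second donor on C10 would add little there. The forecaster argued that N6 would stop being a donor once it turned into an imine nitrogen. A lone-pair donor on C10 should then have the new double bond and the ketene to itself. The phenoxy oxygen should be such a donor. The forecaster judged the 2-fluorophenyl group a far poorer donor. Its fluorine should also pull slightly against positive character at C10. The forecaster expected the phenoxy member to reach its transition state more easily, and it guessed a margin for that gap.

What follows is electronic energy at ωB97M-V/def2-TZVP on geometries from B3LYP-D3(BJ)/def2-SVP in the gas phase wherever nothing else is named, with each barrier counted from the reactant at its lowest located minimum. First the direction. The blind forecast that the phenoxy member would have the lower barrier holds: the barrier in electronic energy above the reactant at its lowest located minimum at ωB97M-V/def2-TZVP//B3LYP-D3(BJ)/def2-SVP in the gas phase for the phenoxy member, 40.4 kcal/mol, is lower than that for the 2-fluorophenyl member, 42.7 kcal/mol. Set side by side, the barrier in electronic energy above the reactant at its lowest located minimum at ωB97M-V/def2-TZVP//B3LYP-D3(BJ)/def2-SVP in the gas phase of the phenoxy member lies 2.3 kcal/mol below that of the 2-fluorophenyl member. The blind forecast of 2.5 kcal/mol for the gap by which the phenoxy member would lie below the other, both barriers taken in electronic energy above the reactant at its lowest located minimum at ωB97M-V/def2-TZVP//B3LYP-D3(BJ)/def2-SVP in the gas phase, came out 0.2 kcal/mol too large, which counts as a hit.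

Now the transition states. N6 is bonded to C10. I ask about N6-C9 and C9-C1 in each member. The 2-fluorophenyl member shows 2.10 Å for N6-C9 and 2.27 Å for C9-C1 at the transition state of the 2-fluorophenyl member. The phenoxy member shows 2.11 Å for N6-C9 and 2.22 Å for C9-C1 at the transition state of the phenoxy member. Now I compare the two members. By bond order is meant the Wiberg bond order in the IAO basis, at B3LYP-D3(BJ)/def2-SVP. The two members are about the same in the N6-C9 distance, the mean share of their change in bond order that the two breaking bonds have made and the synchronicity, all at the transition state. C9-C1 is the bond I single out. C9-C1 at the transition state of the 2-fluorophenyl member, 2.27 Å, is longer than that bond at the transition state of the phenoxy member, 2.22 Å.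

Where on the path do these points sit? The transition state is late in both members. Where does the step end? In the calculation, the reaction energy in electronic energy between the separate, relaxed molecules of the two sides at ωB97M-V/def2-TZVP//B3LYP-D3(BJ)/def2-SVP in the gas phase for the 2-fluorophenyl member, 28.4 kcal/mol, is higher than that for the phenoxy member, 26.6 kcal/mol. I return to the barriers. The barrier in electronic energy above the reactant at its lowest located minimum at B3LYP-D3(BJ)/def2-SVP in the gas phase for the phenoxy member, 42.7 kcal/mol, is lower than that for the 2-fluorophenyl member, 45.4 kcal/mol.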